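What sits at the reacting atoms? The nitrone `C/[N+:2]([O-:7])=[CH:9]/C#N` carries a cyano group and a hydrogen on C9 and a methyl group on N2. O7 is bonded to N2, with the formal positive charge on N2 and the formal negative charge on O7. The imine `C/[CH:3]=[N:1]/C` carries a methyl group and a hydrogen on C3 and a methyl group on N1.

What do these two molecules give? As drawn, they give `C[N:2]1[O:7][C@H:3](C)[N:1](C)[C@@H:9]1C#N`. As drawn, from left to right, this step is a 1,3-dipolar cycloaddition of a nitrone to an imine.

Which bonds change? Two bonds form: C9-N1 joins the carbon of the nitrone to the imine nitrogen, and O7-C3 joins the nitrone oxygen to the imine carbon. C9-N2 drops to a single bond, and N1-C3 drops to a single bond.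

What is new in the product? These two bonds close a ring of five atoms, and N2 and O7 bear no formal charge. C9 now bears the cyano group, a hydrogen and two ring nitrogens. C3 now bears the methyl group, a hydrogen, the ring oxygen and a ring nitrogen.

What shape has the transition state? At the saddle point the reacting atoms form a ring of five atoms, and the arrangement is exo.

One level throughout, B3LYP-D3(BJ)/def2-SVP, gas phase, geometries and harmonic frequencies included; in this class two molecules meet at the saddle point; each barrier is taken from the separated molecules. At absolute zero the vibrations still hold energy, the zero-point energy; its change up to the saddle point corrects the electronic barrier. This step's barrier: 11.4 kcal/mol in electronic energy, 13.2 kcal/mol with zero-point energy; the correction is +1.8 kcal/mol. 64 steps counted for the class: a median correction of +2.0 kcal/mol, four in five between +1.6 kcal/mol and +2.2 kcal/mol; this step's correction lies inside that range. With only the electronic barrier of a further step in hand: add 2.0 kcal/mol, keep 0.4 kcal/mol as margin; at least four of five counted steps lay inside. The rule's answer for this step is 13.4 kcal/mol, the calculated barrier 13.2 kcal/mol; they part by 0.2 kcal/mol: inside the margin.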